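`CO/[C:2](=[N:7]\C)[N-:9][N+:8]#[C:5]c1c(F)c(F)c(F)c(F)c1F`

Let us start with what sits around the atoms that matter. C5 carries a pentafluorophenyl ring and is joined to N8, which carries a formal positive charge. N9, next along the chain, carries a formal negative charge and is joined to C2. C2 bears a methoxy group and is joined to N7, and N7 bears a methyl group. On the board, the whole change is `CO/[C:2](=[N:7]\C)[N-:9][N+:8]#[C:5]c1c(F)c(F)c(F)c(F)c1F>>CO[c:2]1[n:7](C)[c:5](-c2c(F)c(F)c(F)c(F)c2F)[n:8][n:9]1`. We read one new bond off that drawing: C5-N7 forms, so the open chain closes. The product as drawn has a five-membered ring and no formal charges.

The step drawn here, read from left to right, is a ring closure of an N-imidoyl nitrile imine to a 4H-1,2,4-triazole.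

So how high is the barrier to this closure? And since one saddle point can be quoted in several ways, which number are we talking about when we say "the barrier"? We need a starting convention. Here the level is ωB97M-V/def2-TZVP//B3LYP-D3(BJ)/def2-SVP in the gas phase, energies are told in electronic energy and a barrier is measured from the minimum at the reactant end of the path, save where something else is named.

On that footing, the closure has a barrier that comes to 4.6 kcal/mol above the minimum at the reactant end of the path, in electronic energy at ωB97M-V/def2-TZVP//B3LYP-D3(BJ)/def2-SVP in the gas phase. Now we walk through the kinds of energy, one at a time. With zero-point energy included, we reach a barrier that comes to 4.3 kcal/mol above the minimum at the reactant end of the path, in electronic energy with zero-point energy at ωB97M-V/def2-TZVP//B3LYP-D3(BJ)/def2-SVP in the gas phase.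

The enthalpy of activation is the enthalpy of the saddle point minus the enthalpy of the reactant minimum. For our ring closure, that quantity is a barrier that comes to 3.7 kcal/mol above the minimum at the reactant end of the path, in enthalpy at ωB97M-V/def2-TZVP//B3LYP-D3(BJ)/def2-SVP in the gas phase.

Next on the board goes the harmonic free energy, as a barrier that comes to 5.3 kcal/mol above the minimum at the reactant end of the path, in free energy (harmonic, 1 atm) at ωB97M-V/def2-TZVP//B3LYP-D3(BJ)/def2-SVP in the gas phase. Changing the standard state, we write a barrier that comes to 5.3 kcal/mol above the minimum at the reactant end of the path, in free energy (harmonic, 1 M) at ωB97M-V/def2-TZVP//B3LYP-D3(BJ)/def2-SVP in the gas phase. Now we give the low modes their own treatment, which brings us to a barrier that comes to 5.0 kcal/mol above the minimum at the reactant end of the path, in free energy (low modes after Grimme, 1 atm) at ωB97M-V/def2-TZVP//B3LYP-D3(BJ)/def2-SVP in the gas phase. The standard state changes once again on this line, and we write a barrier that comes to 5.0 kcal/mol above the minimum at the reactant end of the path, in free energy (low modes after Grimme, 1 M) at ωB97M-V/def2-TZVP//B3LYP-D3(BJ)/def2-SVP in the gas phase.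

What happens if we keep the geometries and change the level of theory? Here, one set of structures, the saddle point and the minima on both sides as optimised at B3LYP-D3(BJ)/def2-SVP, gives a barrier in electronic energy above the minimum at the reactant end of the path in the gas phase of 5.7 kcal/mol at B3LYP-D3(BJ)/def2-SVP, 5.0 kcal/mol at B3LYP-D3(BJ)/6-31G(d), 6.4 kcal/mol at M06-2X/6-31G(d), 5.9 kcal/mol at PBE0-D3(BJ)/def2-SVP and 4.6 kcal/mol at ωB97M-V/def2-TZVP. Taking the levels one by one, with B3LYP-D3(BJ)/def2-SVP as the reference, B3LYP-D3(BJ)/6-31G(d)//B3LYP-D3(BJ)/def2-SVP moves the barrier, counted from the minimum at the reactant end of the path, by no more than 0.7 kcal/mol, in electronic energy in the gas phase: the two values count as about the same. Likewise, with B3LYP-D3(BJ)/def2-SVP as the reference, M06-2X/6-31G(d)//B3LYP-D3(BJ)/def2-SVP moves the barrier, counted from the minimum at the reactant end of the path, by no more than 0.7 kcal/mol, in electronic energy in the gas phase: the two values count as about the same. For the third comparison, with B3LYP-D3(BJ)/def2-SVP as the reference, PBE0-D3(BJ)/def2-SVP//B3LYP-D3(BJ)/def2-SVP moves the barrier, counted from the minimum at the reactant end of the path, by no more than 0.2 kcal/mol, in electronic energy in the gas phase: the two values count as about the same.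

Now let us surround the molecule with a continuum. For the conductor-like model, the barrier, counted from the minimum at the reactant end of the path, moves by 0.6 kcal/mol on the way from the gas phase into a conductor-like polarizable continuum model of toluene, at B3LYP-D3(BJ)/def2-SVP, in electronic energy: the two values count as about the same. For the density-based model, the barrier, counted from the minimum at the reactant end of the path, moves by 0.5 kcal/mol on the way from the gas phase into the SMD (solvation model based on density) continuum model of toluene, at B3LYP-D3(BJ)/def2-SVP, in electronic energy: the two values count as about the same.

And where does the step lead? The path has a reaction energy of -53.3 kcal/mol between the minima at the two ends of the path, in electronic energy at B3LYP-D3(BJ)/def2-SVP in the gas phase. The closure has a reaction energy of -62.6 kcal/mol between the minima at the two ends of the path, in electronic energy at ωB97M-V/def2-TZVP//B3LYP-D3(BJ)/def2-SVP in the gas phase.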